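Read the reactant `CN(C[C:2](N)=[O:3])[CH:5](O)[OH:8]` as drawn. C5 carries H5, two hydroxyl groups, one of them O8 with H8, and the methylated nitrogen. C2 is a carbonyl carbon, doubly bonded to O3, with an amino group on it and a methylene group that ties it to the same nitrogen. The two reacting carbons therefore belong to one molecule, linked through that methylene group and the nitrogen.

What has to change to give the product `CN(C[CH:2](N)[OH:3])[C:5](O)=[O:8]`? Two hydrogens change partners. C5-H5 breaks and C2-H5 forms. O8-H8 breaks and O3-H8 forms. In the drawn structures C2-O3 drops to a single bond and C5-O8 rises to a double bond. The six atoms C5, H5, C2, O3, H8 and O8 make up a ring at the transition state, and the product is a single molecule.

What would one expect from the structures alone? The forecaster pictured H5 as a hydride given up by C5 and H8 as a proton handed to O3. It reasoned that the lone pairs of the two hydroxyl groups and of the nitrogen should make C5 a willing giver of hydride. It thought that C2 would be a reluctant taker, since the amino group was thought to share its electrons with the carbonyl group. The forecaster argued that the proton on O3 should be what turns C2 electrophilic. The forecaster judged that the reluctant amide carbon and the short tether between C2 and C5 would both add to the cost of the step. For the hydride, the forecaster expected the breaking bond to C5 to have weakened somewhat beyond what the forming bond to C2 had built up, and it guessed that H5 would sit at almost equal distances from the two carbons.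

How long are the four bonds at the saddle point? The calculation gives 1.34 Å for C5-H5 and 1.41 Å for O8-H8 and 1.57 Å for C2-H5 and 1.08 Å for O3-H8 at the transition state. On the bond from H5 to its old carbon: the forecast of 1.38 Å for C5-H5 is 0.04 Å longer than the calculated value and counts as a hit. On the bond from H5 to its new carbon: the forecast of 1.40 Å for C2-H5 is 0.17 Å shorter than the calculated value.

How far has each bond changed there? A word on terms comes before that: by bond order is meant the Wiberg bond order in the IAO basis, by charge the IAO charge, at B3LYP-D3(BJ)/def2-SVP on the data set's geometries. For the hydrogen between the two oxygens the calculation finds that O8-H8 has made 70% of its change in bond order at the transition state, and O3-H8 has made 70% of its change in bond order. For the hydrogen between the two carbons it finds that C5-H5 has made 42% of its change in bond order, and C2-H5 has made 36% of its change in bond order. Setting one pair against the other: at the transition state, O8-H8 is further along than C5-H5, and O3-H8 is further along than C2-H5 at the transition state. On the two bonds of H5 set against each other: the blind forecast that C5-H5 would be further along than C2-H5 at the transition state has the numbers leaning in its favour: they put C5-H5 ahead, though not by enough on every measure for a firm call.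

What do the two carbon-oxygen bonds look like in the same picture? The calculation gives C2-O3 with a bond order of 1.24 at the transition state and C5-O8 with a bond order of 1.30.

Is H5 a hydride by its charge? The calculation puts a charge of -0.01 e on H5, next to a charge of 0.34 e on H8.

Which side does the saddle point look like? Over the whole ring, the four forming and breaking bonds have made 55% of their change in bond order on average, and by the calculation's reading the saddle point is central.

How high is the barrier? For the energies, the level is B3LYP-D3/TZVP in the gas phase and the energies are given in electronic energy, unless something else is named; a barrier is counted from the reactant as the data set optimised it on its own. Bond orders and charges are ours, at B3LYP-D3(BJ)/def2-SVP on the geometries of the RGD1 data set; the energies are that set's own, at B3LYP-D3/TZVP; the set assigned the saddle point to this reaction with a trained classifier, and it reports no path followed from it at a DFT level. The data set lists this step in the opposite direction: the side told here as the reactant is the one that it lists as the product, and the barrier told here is counted from the data set's own energies of the saddle point and of that side. The calculation gives a barrier in electronic energy at B3LYP-D3/TZVP in the gas phase (above the reactant as the data set optimised it on its own) that comes to 46.3 kcal/mol. On the height of the barrier: the blind forecast of 36.0 kcal/mol for the barrier in electronic energy at B3LYP-D3/TZVP in the gas phase (above the reactant as the data set optimised it on its own) lies 10.3 kcal/mol under the calculated value.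

How do the two sides compare? The calculation gives a reaction energy of -9.6 kcal/mol in electronic energy at B3LYP-D3/TZVP in the gas phase (between the molecules of the two sides, each as the data set optimised it on its own). For the way back it gives a 55.9 kcal/mol reverse barrier in electronic energy at B3LYP-D3/TZVP in the gas phase (above the product as the data set optimised it on its own).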